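Let us begin with what the four paths share. All of them start from the same two molecules, the dipole `O=C1CC[N+:7](=[CH2:6])[N-:1]1` and the alkene `C/[CH:5]=[CH:8]\CC#N`. The dipole as drawn carries a five-membered ring with a carbonyl group in it. N7 is its middle atom, joined by a double bond to the methylene carbon C6 outside the ring and by a single bond to N1, and the carbonyl carbon sits on N1. C6 and N1 are the two ends of the dipole, and each has to bond to an alkene carbon. In the alkene, C5 bears the methyl group and C8 the cyanomethyl group, cis as drawn. Whichever way the partners meet, C6-N7 drops to a single bond and the alkene bond C8-C5 drops to a single bond. Every product as drawn is a pair of five-membered rings sharing a nitrogen-nitrogen bond.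

Now the board splits. In one pairing, `O=C1CC[N+:7](=[CH2:6])[N-:1]1.C/[CH:5]=[CH:8]\CC#N>>C[C@@H:5]1[N:1]2C(=O)CC[N:7]2[CH2:6][C@@H:8]1CC#N`, C6-C8 forms and N1-C5 forms. In the other pairing, `O=C1CC[N+:7](=[CH2:6])[N-:1]1.C/[CH:5]=[CH:8]\CC#N>>C[C@@H:5]1[CH2:6][N:7]2CCC(=O)[N:1]2[C@@H:8]1CC#N`, C6-C5 forms and N1-C8 forms. Each pairing comes in an exo and an endo shape, with methyl as the reference group. That gives us four names to carry: exo and endo methyl-bearing carbon at nitrogen, exo and endo methyl-bearing carbon at carbon. The two paths with the methyl-bearing carbon at nitrogen end in `C[C@H]1[C@@H](CC#N)CN2CCC(=O)N12` and `C[C@@H]1[C@H](CC#N)CN2CCC(=O)N12`, and the two with the methyl-bearing carbon at carbon both end in `C[C@@H]1CN2CCC(=O)N2[C@@H]1CC#N`. The first two drawings are mirror images, but the hand drawn is arbitrary, as each of the four paths gives both enantiomers of its product. What do we want to know? How long are the forming bonds at each saddle point, how high is each barrier, and do the pairing and the shape each leave a mark on the heights?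

A word on terms, as we will need them: by bond order is meant the Wiberg bond order in the IAO basis, by charge the IAO charge, at B3LYP-D3(BJ)/def2-SVP.

We walk the paths in turn, starting with the pairing that brings C5 to N1. The saddle point shows C6-C8 at 2.18 Å and N1-C5 at 2.24 Å at the transition state of the exo methyl-bearing carbon at nitrogen path. Its endo partner has C6-C8 at 2.14 Å and N1-C5 at 2.22 Å at the transition state of the endo methyl-bearing carbon at nitrogen path. Crossing to the other pairing, we meet C6-C5 at 2.10 Å and N1-C8 at 2.27 Å at the transition state of the endo methyl-bearing carbon at carbon path. Its exo partner comes with C6-C5 at 2.18 Å and N1-C8 at 2.26 Å at the transition state of the exo methyl-bearing carbon at carbon path. How far along the way to the rings do these saddle points stand? The transition state is early in all four paths.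

Now the heights. Unless something else is named, an energy here is an electronic energy at ωB97M-V/def2-TZVP on geometries from B3LYP-D3(BJ)/def2-SVP in the gas phase and a barrier is counted from the separated molecules. All four share one zero, the two molecules we drew, and the calculation places them from there, in rising order of the barrier in electronic energy above the separated molecules at ωB97M-V/def2-TZVP//B3LYP-D3(BJ)/def2-SVP in the gas phase: the exo methyl-bearing carbon at carbon path, 7.2 kcal/mol, and the exo methyl-bearing carbon at nitrogen path, 7.2 kcal/mol, about the same; the endo methyl-bearing carbon at carbon path, 8.8 kcal/mol; the endo methyl-bearing carbon at nitrogen path, 10.9 kcal/mol. What of the two exo paths, one from each pairing? The barrier in electronic energy above the separated molecules at ωB97M-V/def2-TZVP//B3LYP-D3(BJ)/def2-SVP in the gas phase of the exo methyl-bearing carbon at nitrogen path and that of the exo methyl-bearing carbon at carbon path lie 0.0 kcal/mol apart, which counts as about the same. For that pair, the exo methyl-bearing carbon at nitrogen path and the exo methyl-bearing carbon at carbon path lie too close to name a winner. And the two endo paths, each set against the same exo path? The barrier in electronic energy above the separated molecules at ωB97M-V/def2-TZVP//B3LYP-D3(BJ)/def2-SVP in the gas phase of the endo methyl-bearing carbon at carbon path lies 1.6 kcal/mol above that of the exo methyl-bearing carbon at nitrogen path. In the other case, the barrier in electronic energy above the separated molecules at ωB97M-V/def2-TZVP//B3LYP-D3(BJ)/def2-SVP in the gas phase of the endo methyl-bearing carbon at nitrogen path lies 3.7 kcal/mol above that of the exo methyl-bearing carbon at nitrogen path. Across the whole set we read a range of 3.7 kcal/mol between the lowest and the highest value of the barrier in electronic energy above the separated molecules at ωB97M-V/def2-TZVP//B3LYP-D3(BJ)/def2-SVP in the gas phase in the series.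

Which charge does each alkene carbon carry at the saddle points? The calculation has a charge of -0.18 e on C8 at the transition state of the exo methyl-bearing carbon at nitrogen path and a charge of -0.07 e on C5. The endo partner has a charge of -0.18 e on C8 at the transition state of the endo methyl-bearing carbon at nitrogen path and a charge of -0.07 e on C5. In the other pairing we find a charge of -0.16 e on C5 at the transition state of the endo methyl-bearing carbon at carbon path and a charge of -0.09 e on C8, and then a charge of -0.15 e on C5 at the transition state of the exo methyl-bearing carbon at carbon path and a charge of -0.08 e on C8.

Where do the four products lie, relative to the two molecules we started from? In rising order of the reaction energy in electronic energy between the separate, relaxed molecules of the two sides at ωB97M-V/def2-TZVP//B3LYP-D3(BJ)/def2-SVP in the gas phase: the endo methyl-bearing carbon at carbon path, -48.6 kcal/mol; the exo methyl-bearing carbon at carbon path, -47.5 kcal/mol, and the endo methyl-bearing carbon at nitrogen path, -47.3 kcal/mol, and the exo methyl-bearing carbon at nitrogen path, -47.3 kcal/mol, about the same.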